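`C[CH:6]=[O:2].C[CH2:7][NH:5]N`

What do the drawn structures show? In both members the hydrazine `C[CH2:7][NH:5]N` meets a carbonyl compound. C7 carries a methyl group and H7; N5 carries an amino group and H5. On the other side, O2 is doubly bonded to C6. Two bonds form, C6-H7 and O2-H5, and two break, H7-C7 and H5-N5. In the products the carbonyl compound has become an alcohol, and C7-N5 rises to a double bond while C6-O2 drops to a single bond. At the saddle point the reacting atoms form a ring of six atoms.

What is changed? Only the group on C6. In the methyl member the carbonyl partner is `C[CH:6]=[O:2]`, and the reaction reads `C[CH:6]=[O:2].C[CH2:7][NH:5]N>>C/[CH:7]=[N:5]\N.C[CH2:6][OH:2]`. In the hydrogen member it is `[O:2]=[CH2:6]`. The varied group sits directly on an atom that gains a bond, the carbon that receives H7.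

What would one expect from that? The forecaster reasoned that a methyl group on C6 feeds electron density into the carbonyl group and stabilises the reactant. It reasoned that this carbon would then accept H7 less readily. The forecaster also thought that the methyl group would meet the groups on C7 and N5 inside the ring. It argued that the alcohol side should offer less pull when C6 bears an alkyl group. The forecaster judged each effect to be small and expected the hydrogen member to have the lower barrier, by a few units.

How are the energies counted? As a convention, barriers are counted from the separate reactants, each as the data set optimised it on its own; unless something else is named they are given in electronic energy, in the gas phase, at B3LYP-D3/TZVP. The energies are the RGD1 data set's own, at B3LYP-D3/TZVP; the set assigned each saddle point to its reaction with a trained classifier and reports no path followed from any of them at a DFT level; bond orders and charges are ours, at B3LYP-D3(BJ)/def2-SVP on the data set's geometries.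

Which member comes out where? The blind forecast that the hydrogen member would have the lower barrier holds: the barrier in electronic energy at B3LYP-D3/TZVP in the gas phase (above the separate reactants, each as the data set optimised it on its own) for the methyl member, 29.2 kcal/mol, is higher than that for the hydrogen member, 24.4 kcal/mol. On the size of the gap: the blind forecast of 3.0 kcal/mol for the gap by which the hydrogen member would lie below the other, both barriers taken in electronic energy at B3LYP-D3/TZVP in the gas phase (above the separate reactants, each as the data set optimised it on its own), came out 1.8 kcal/mol too small, which counts as a hit. Set side by side, the barrier in electronic energy at B3LYP-D3/TZVP in the gas phase (above the separate reactants, each as the data set optimised it on its own) of the methyl member lies 4.8 kcal/mol above that of the hydrogen member.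

How do the transition states look? For what follows, by bond order is meant the Wiberg bond order in the IAO basis, by charge the IAO charge, at B3LYP-D3(BJ)/def2-SVP on the data set's geometries. The changed group stands on C6, and the bond to ask about is C6-H7. In the methyl case, H7-C7 and C6-H7 are about equally far along at the transition state of the methyl member, and at the transition state of the methyl member, C6-H7 is further along than O2-H5. For the bond to nitrogen, at the transition state of the methyl member, H5-N5 is less advanced than H7-C7.

And with hydrogen on C6? There, at the transition state of the hydrogen member, H7-C7 and C6-H7 are about equally far along, and C6-H7 is further along than O2-H5 at the transition state of the hydrogen member. Likewise H7-C7 is further along than H5-N5 at the transition state of the hydrogen member. As to position, the transition state is central in both members.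

What is shared and what differs? In the calculation, the two members are about the same in the mean share of their change in bond order that the four forming and breaking bonds have made, the charge on H7, the charge on C7, the charge on N5, the charge on H5, the charge on O2 and the synchronicity, all at the transition state. The atom that bears the changed group stands apart: the charge on C6 at the transition state of the hydrogen member, -0.06 e, is more negative than that at the transition state of the methyl member, 0.09 e.

Where do the products lie? Between the two sides, the reaction energy in electronic energy at B3LYP-D3/TZVP in the gas phase (between the molecules of the two sides, each as the data set optimised it on its own) for the methyl member, -0.2 kcal/mol, is higher than that for the hydrogen member, -5.9 kcal/mol.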